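`N#C[c:8]1[cH:1][cH:9]o[cH:6]1.NC(=O)[CH:2]=[CH2:3]`

Let us start with the bonds. C9-C2 forms and C6-C3 forms; these are the only new bonds between the two molecules. Inside the furan `N#C[c:8]1[cH:1][cH:9]o[cH:6]1`, C9-C1 drops to a single bond, C8-C6 drops to a single bond, and C1-C8 rises to a double bond. In the acrylamide `NC(=O)[CH:2]=[CH2:3]`, C2-C3 drops to a single bond. The cyano group stands on C8, next to C6, and the amide group stands on C2. The oxygen of the furan joins C9 and C6, so it ends as a bridge in the bicyclic product `N#C[C:8]1=[CH:1][C@H:9]2O[C@@H:6]1[CH2:3][C@@H:2]2C(N)=O`.

At the saddle point the reacting atoms C9, C1, C8, C6, C3 and C2 form a ring of six atoms, and the approach we have located is the exo one. The saddle point and the minima on both sides were optimised at B3LYP-D3(BJ)/def2-SVP; every other level we put on the board is a single point on those structures.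

How high does this saddle point lie, and what does the product give back? A word on conventions: what follows is electronic energy at B3LYP-D3(BJ)/def2-SVP in the gas phase wherever nothing else is named, with each barrier counted from the separated molecules. For the climb we obtain a barrier in electronic energy above the separated molecules at B3LYP-D3(BJ)/def2-SVP in the gas phase that comes to 15.3 kcal/mol. Across the whole step the calculation finds a reaction energy of -13.6 kcal/mol in electronic energy between the separate, relaxed molecules of the two sides at B3LYP-D3(BJ)/def2-SVP in the gas phase.

What do the other levels say of the same step? We take the next family with one basis set after the other. The first entry is a barrier in electronic energy above the separated molecules at M06-2X/6-31G(d)//B3LYP-D3(BJ)/def2-SVP in the gas phase that comes to 15.8 kcal/mol. Against the geometry's own level, in electronic energy in the gas phase, the change from B3LYP-D3(BJ)/def2-SVP to M06-2X/6-31G(d)//B3LYP-D3(BJ)/def2-SVP moves the barrier, counted from the separated molecules, by 0.5 kcal/mol, which counts as about the same. The second entry is a barrier in electronic energy above the separated molecules at M06-2X/6-311+G(d,p)//B3LYP-D3(BJ)/def2-SVP in the gas phase that comes to 17.1 kcal/mol. Here, in electronic energy in the gas phase, the change from B3LYP-D3(BJ)/def2-SVP to M06-2X/6-311+G(d,p)//B3LYP-D3(BJ)/def2-SVP raises the barrier, counted from the separated molecules, by 1.8 kcal/mol.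

Now the third family, again in two basis sets. We write down a barrier in electronic energy above the separated molecules at PBE0-D3(BJ)/def2-SVP//B3LYP-D3(BJ)/def2-SVP in the gas phase that comes to 11.5 kcal/mol. For this entry, in electronic energy in the gas phase, the change from B3LYP-D3(BJ)/def2-SVP to PBE0-D3(BJ)/def2-SVP//B3LYP-D3(BJ)/def2-SVP lowers the barrier, counted from the separated molecules, by 3.8 kcal/mol. Beside it goes a barrier in electronic energy above the separated molecules at PBE0-D3(BJ)/def2-TZVP//B3LYP-D3(BJ)/def2-SVP in the gas phase that comes to 13.8 kcal/mol. As for its shift, in electronic energy in the gas phase, the change from B3LYP-D3(BJ)/def2-SVP to PBE0-D3(BJ)/def2-TZVP//B3LYP-D3(BJ)/def2-SVP lowers the barrier, counted from the separated molecules, by 1.5 kcal/mol.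

One level remains on our board, and it yields a barrier in electronic energy above the separated molecules at ωB97X-D/def2-SVP//B3LYP-D3(BJ)/def2-SVP in the gas phase that comes to 18.0 kcal/mol. For that one, in electronic energy in the gas phase, the change from B3LYP-D3(BJ)/def2-SVP to ωB97X-D/def2-SVP//B3LYP-D3(BJ)/def2-SVP raises the barrier, counted from the separated molecules, by 2.6 kcal/mol.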